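In `CO[C:9](=O)[CH-:1]S(C)(=O)=O` the carbon C1 bears the formal negative charge, a methylsulfonyl group and the ester carbon C9. In `C=C[CH:8]=[O:3]` the carbon C8 is double-bonded to O3 and joined to a vinyl group. What do these two do when they meet? The reaction as drawn is `CO[C:9](=O)[CH-:1]S(C)(=O)=O.C=C[CH:8]=[O:3]>>C=C[C@@H:8]([C@H:1](S(C)(=O)=O)[C:9](=O)OC)[O-:3]`. As drawn, from left to right, this step is a 1,2-addition of a nucleophile to the carbonyl group of an unsaturated carbonyl compound. One bond forms, C1-C8. C8-O3 drops to a single bond, and the negative charge is drawn on O3. C1 and C8 each end up with four neighbours, and the vinyl group stays as it was drawn.

How high should the climb be, and on which side should the energy settle? The forecaster reasoned that the ester and sulfonyl groups spread the charge of C1 over their oxygens, and that this spreading would be lost as C1 became tetrahedral. The forecaster expected that loss, along with the loss of the carbonyl pi bond, to offset much of the gain from the new bond. The forecaster reasoned that the carbanion would have to give up part of its stabilization on the way up, and that the carbonyl would have to pyramidalize. The forecaster concluded that those costs would make a barrier in electronic energy, and that the step would still run downhill.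

How high is the climb in the calculation? For everything that comes, the level is ωB97M-V/def2-TZVP//B3LYP-D3(BJ)/ma-def2-SVP (with p functions on hydrogen) in a conductor-like polarizable continuum model of dimethyl sulfoxide, the energies are given in electronic energy and a barrier is counted from the separated molecules, unless something else is named; the geometries were optimised in that medium too. The climb to the saddle point comes out as a 6.8 kcal/mol barrier in electronic energy above the separated molecules at ωB97M-V/def2-TZVP//B3LYP-D3(BJ)/ma-def2-SVP (with p functions on hydrogen) in a conductor-like polarizable continuum model of dimethyl sulfoxide. The blind forecast of 9.0 kcal/mol for the barrier in electronic energy above the separated molecules at ωB97M-V/def2-TZVP//B3LYP-D3(BJ)/ma-def2-SVP (with p functions on hydrogen) in a conductor-like polarizable continuum model of dimethyl sulfoxide came out 2.2 kcal/mol too high.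

What does that barrier become in other kinds of energy? The bare electronic energy is only the first rung of the ladder. With zero-point energy included, the step shows an 8.4 kcal/mol barrier in electronic energy with zero-point energy above the separated molecules at ωB97M-V/def2-TZVP//B3LYP-D3(BJ)/ma-def2-SVP (with p functions on hydrogen) in a conductor-like polarizable continuum model of dimethyl sulfoxide. Enthalpy brings a 7.8 kcal/mol barrier in enthalpy above the separated molecules at ωB97M-V/def2-TZVP//B3LYP-D3(BJ)/ma-def2-SVP (with p functions on hydrogen) in a conductor-like polarizable continuum model of dimethyl sulfoxide. Free energy with every mode treated as harmonic gives a 21.2 kcal/mol barrier in free energy (harmonic, 1 atm) above the separated molecules at ωB97M-V/def2-TZVP//B3LYP-D3(BJ)/ma-def2-SVP (with p functions on hydrogen) in a conductor-like polarizable continuum model of dimethyl sulfoxide. Treating the low modes after Grimme yields a 21.8 kcal/mol barrier in free energy (low modes after Grimme, 1 atm) above the separated molecules at ωB97M-V/def2-TZVP//B3LYP-D3(BJ)/ma-def2-SVP (with p functions on hydrogen) in a conductor-like polarizable continuum model of dimethyl sulfoxide.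

One further choice stands behind those two free energies. The standard state of a free energy for dissolved molecules is the reference at which each molecule is counted: a fixed pressure in one convention, a fixed molar concentration in the other. On the molar footing, the harmonic treatment has a 19.3 kcal/mol barrier in free energy (harmonic, 1 M) above the separated molecules at ωB97M-V/def2-TZVP//B3LYP-D3(BJ)/ma-def2-SVP (with p functions on hydrogen) in a conductor-like polarizable continuum model of dimethyl sulfoxide. The low-mode treatment on that footing has a 19.9 kcal/mol barrier in free energy (low modes after Grimme, 1 M) above the separated molecules at ωB97M-V/def2-TZVP//B3LYP-D3(BJ)/ma-def2-SVP (with p functions on hydrogen) in a conductor-like polarizable continuum model of dimethyl sulfoxide.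

From where is the climb counted? So far every count has begun at the separated molecules. The two partners can also meet first in a complex, and the count can begin there. From that complex the saddle point shows a 7.1 kcal/mol barrier in electronic energy above the complex of the two partners at ωB97M-V/def2-TZVP//B3LYP-D3(BJ)/ma-def2-SVP (with p functions on hydrogen) in a conductor-like polarizable continuum model of dimethyl sulfoxide. The same start, with harmonic modes on the molar footing, gives a 10.4 kcal/mol barrier in free energy (harmonic, 1 M) above the complex of the two partners at ωB97M-V/def2-TZVP//B3LYP-D3(BJ)/ma-def2-SVP (with p functions on hydrogen) in a conductor-like polarizable continuum model of dimethyl sulfoxide. With the low modes after Grimme on that footing, this start offers a 9.4 kcal/mol barrier in free energy (low modes after Grimme, 1 M) above the complex of the two partners at ωB97M-V/def2-TZVP//B3LYP-D3(BJ)/ma-def2-SVP (with p functions on hydrogen) in a conductor-like polarizable continuum model of dimethyl sulfoxide.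

Where does the step lead? The path has a reaction energy that comes to 2.3 kcal/mol in electronic energy between the minima at the two ends of the path at ωB97M-V/def2-TZVP//B3LYP-D3(BJ)/ma-def2-SVP (with p functions on hydrogen) in a conductor-like polarizable continuum model of dimethyl sulfoxide. The geometry level has a reaction energy that comes to 3.1 kcal/mol in electronic energy between the minima at the two ends of the path at B3LYP-D3(BJ)/ma-def2-SVP (with p functions on hydrogen) in a conductor-like polarizable continuum model of dimethyl sulfoxide. The step has a reaction energy that comes to 0.7 kcal/mol in electronic energy between the separate, relaxed molecules of the two sides at ωB97M-V/def2-TZVP//B3LYP-D3(BJ)/ma-def2-SVP (with p functions on hydrogen) in a conductor-like polarizable continuum model of dimethyl sulfoxide. On the energy balance of the step, the blind forecast of -4.0 kcal/mol for the reaction energy in electronic energy between the separate, relaxed molecules of the two sides at ωB97M-V/def2-TZVP//B3LYP-D3(BJ)/ma-def2-SVP (with p functions on hydrogen) in a conductor-like polarizable continuum model of dimethyl sulfoxide came out 4.7 kcal/mol too low.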